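`C[C:9](=[O:4])/[CH:2]=[C:6](/c1ccc(C#N)cc1)[CH3:3]`

As drawn, the carbonyl carbon C9 bears a methyl group and the oxygen O4, and its neighbour C2 carries one hydrogen. C6, joined to C2 by a double bond, bears a cyanophenyl group and the methyl carbon C3, one of whose hydrogens is H3. With these labels, the step is written `C[C:9](=[O:4])/[CH:2]=[C:6](/c1ccc(C#N)cc1)[CH3:3]>>C/[C:9]([OH:4])=[CH:2]/[C:6](c1ccc(C#N)cc1)=[CH2:3]`. H3-C3 breaks and H3-O4 forms. C3-C6 rises to a double bond and C2-C9 rises to a double bond, whereas C6-C2 drops to a single bond and C9-O4 drops to a single bond. As drawn, from left to right, this step is a [1,5] sigmatropic shift of hydrogen from a methyl group, cis to the carbonyl group, to the oxygen of an enone or enal, giving a dienol.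

From the structures alone, H3 would have to bridge carbon and oxygen in a cyclic arrangement. The forecaster reasoned that pi bonding would be lost at the transition state. It mistakenly judged the methyl bond to be unactivated, though that C-H bond is in fact allylic. It expected the oxygen to lower the barrier only slightly. The forecaster reasoned that turning the ketone into an enol would cost energy because the carbon-oxygen double bond was stronger than the carbon-carbon double bond gained. It expected the new aryl-diene conjugation to repay the lost enone conjugation only in part. The step should end uphill.

Unless the sentence names something else, read every energy as electronic energy at ωB97M-V/def2-TZVP on geometries from B3LYP-D3(BJ)/def2-SVP in the gas phase and every barrier as measured from the reactant at its lowest located minimum. The saddle point between the two structures carries a barrier that comes to 30.5 kcal/mol above the reactant at its lowest located minimum, in electronic energy at ωB97M-V/def2-TZVP//B3LYP-D3(BJ)/def2-SVP in the gas phase. The blind forecast of 38.0 kcal/mol for the barrier in electronic energy above the reactant at its lowest located minimum at ωB97M-V/def2-TZVP//B3LYP-D3(BJ)/def2-SVP in the gas phase was 7.5 kcal/mol too high.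

That figure is one kind of energy among several for the same saddle point. Zero-point energy is the vibrational energy that a molecule retains even at absolute zero. Its inclusion leads to a barrier that comes to 27.8 kcal/mol above the reactant at its lowest located minimum, in electronic energy with zero-point energy at ωB97M-V/def2-TZVP//B3LYP-D3(BJ)/def2-SVP in the gas phase. Enthalpy comes next, with a barrier that comes to 27.1 kcal/mol above the reactant at its lowest located minimum, in enthalpy at ωB97M-V/def2-TZVP//B3LYP-D3(BJ)/def2-SVP in the gas phase. The harmonic treatment of the free energy then yields a barrier that comes to 28.7 kcal/mol above the reactant at its lowest located minimum, in free energy (harmonic, 1 atm) at ωB97M-V/def2-TZVP//B3LYP-D3(BJ)/def2-SVP in the gas phase. The low modes treated after Grimme yield a barrier that comes to 28.5 kcal/mol above the reactant at its lowest located minimum, in free energy (low modes after Grimme, 1 atm) at ωB97M-V/def2-TZVP//B3LYP-D3(BJ)/def2-SVP in the gas phase. The other standard state brings a barrier that comes to 28.7 kcal/mol above the reactant at its lowest located minimum, in free energy (harmonic, 1 M) at ωB97M-V/def2-TZVP//B3LYP-D3(BJ)/def2-SVP in the gas phase, and for the low-mode treatment a barrier that comes to 28.5 kcal/mol above the reactant at its lowest located minimum, in free energy (low modes after Grimme, 1 M) at ωB97M-V/def2-TZVP//B3LYP-D3(BJ)/def2-SVP in the gas phase.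

The choice of functional and basis set is a separate question, asked on unchanged geometries. One set of structures, the saddle point and the minima on both sides as optimised at B3LYP-D3(BJ)/def2-SVP, gives a barrier in electronic energy above the reactant at its lowest located minimum in the gas phase of 28.0 kcal/mol at B3LYP-D3(BJ)/def2-SVP, 30.1 kcal/mol at M06-2X/def2-TZVP, 30.0 kcal/mol at ωB97X-D/def2-SVP and 30.5 kcal/mol at ωB97M-V/def2-TZVP. Two comparisons with the level of the geometry belong here. Set against B3LYP-D3(BJ)/def2-SVP, M06-2X/def2-TZVP//B3LYP-D3(BJ)/def2-SVP raises the barrier, counted from the reactant at its lowest located minimum, by 2.1 kcal/mol; both barriers are in electronic energy in the gas phase. Next, set against B3LYP-D3(BJ)/def2-SVP, ωB97X-D/def2-SVP//B3LYP-D3(BJ)/def2-SVP raises the barrier, counted from the reactant at its lowest located minimum, by 2.0 kcal/mol; both barriers are in electronic energy in the gas phase.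

Two continuum models for each of two solvents come last. For the first solvent, the barrier, counted from the reactant at its lowest located minimum, rises by 1.4 kcal/mol on the way from the gas phase into a conductor-like polarizable continuum model of acetonitrile, at B3LYP-D3(BJ)/def2-SVP, in electronic energy. The second model of that solvent agrees in form: the barrier, counted from the reactant at its lowest located minimum, rises by 1.2 kcal/mol on the way from the gas phase into the SMD (solvation model based on density) continuum model of acetonitrile, at B3LYP-D3(BJ)/def2-SVP, in electronic energy. For the other solvent, the barrier, counted from the reactant at its lowest located minimum, moves by 0.7 kcal/mol on the way from the gas phase into a conductor-like polarizable continuum model of toluene, at B3LYP-D3(BJ)/def2-SVP, in electronic energy: the two values count as about the same. Its second model brings this: the barrier, counted from the reactant at its lowest located minimum, moves by 0.7 kcal/mol on the way from the gas phase into the SMD (solvation model based on density) continuum model of toluene, at B3LYP-D3(BJ)/def2-SVP, in electronic energy: the two values count as about the same.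

What remains is where the step leads. The path shows a reaction energy that comes to 10.4 kcal/mol between the minima at the two ends of the path, in electronic energy at ωB97M-V/def2-TZVP//B3LYP-D3(BJ)/def2-SVP in the gas phase. The level of the geometry reports a reaction energy that comes to 11.8 kcal/mol between the minima at the two ends of the path, in electronic energy at B3LYP-D3(BJ)/def2-SVP in the gas phase. The step also has a reaction energy that comes to 9.1 kcal/mol between the reactant and the product, each at its lowest located minimum, in electronic energy at ωB97M-V/def2-TZVP//B3LYP-D3(BJ)/def2-SVP in the gas phase. The blind forecast of 10.0 kcal/mol for the reaction energy in electronic energy between the reactant and the product, each at its lowest located minimum at ωB97M-V/def2-TZVP//B3LYP-D3(BJ)/def2-SVP in the gas phase was 0.9 kcal/mol too high, which counts as a hit.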